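`[Au+:1]<-1(<-[P:6](c2c(cccc2)-c2c(OC)cccc2OC)(C2CCCCC2)C2CCCCC2)<-[CH:4]#[C:3]1CN[C:5](c1c2c(n[nH]1)[C@H](CC2)CCC)=[O:2]`

The organic partner is an amide whose nitrogen carries a propargyl group, and it sits side-on on gold through C3 and C4 of its alkyne. You asked what gold does to this amide, and the answer starts with the step itself, a cyclisation on a gold complex: `[Au+:1]<-1(<-[P:6](c2c(cccc2)-c2c(OC)cccc2OC)(C2CCCCC2)C2CCCCC2)<-[CH:4]#[C:3]1CN[C:5](c1c2c(n[nH]1)[C@H](CC2)CCC)=[O:2]>>[Au:1](/[CH:4]=[C:3]1\C[NH+]=[C:5](c2[nH]nc3c2CC[C@@H]3CCC)[O:2]1)<-[P:6](C1CCCCC1)(C1CCCCC1)c1c(cccc1)-c1c(OC)cccc1OC`

What happens here is the closure of a five-membered ring by an amide oxygen on a gold-bound alkyne.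

Look first at the metal. At the start Au1 holds a dimethoxybiphenylyl dicyclohexylphosphine, and the whole is a cation with one charge, taken without a counterion.

The geometries and energies were produced by a neural network potential, OrbMol v2.

Now read the organic part. C4 carries a hydrogen, and C3 carries the methylene that leads to the amide nitrogen. That nitrogen is bonded to C5, which holds O2 and a pyrazole. The pyrazole is fused to a carbocycle with a propyl group on a stereocentre. As the drawing has it, C3-O2 forms while Au1-C3 breaks. In the drawn end, Au1 holds C4 alone, and O2 sits in a ring with C3, the methylene, the nitrogen and C5, where the nitrogen carries a hydrogen and the charge.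

The drawing leaves several questions open. How far has O2 come towards C3 at the saddle point, and how far has gold let go? C3-O2 is 2.07 Å at the transition state and 1.47 Å in the product form. Au1-C3 goes from 2.30 Å through 2.72 Å at the saddle point to 3.00 Å.

Does gold shift onto C4 as it leaves C3? At the saddle point Au1-C4 stands at 2.12 Å; it is 2.27 Å in the reactant form and 2.06 Å in the product form. The angle Au1-C4-C3 reads 105° at the saddle, against 76° in the reactant form and 124° in the product form.

What happens to the alkyne and the amide? C4-C3 runs from 1.22 Å through 1.25 Å at the saddle point to 1.31 Å. In the reactant form O2-C5 is 1.22 Å, at the transition state 1.24 Å, in the product form 1.29 Å.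

And what of the angle at gold? At the transition state the angle P6-Au1-C4 is 179°, in the product form 177°.

OrbMol v2 imitates ωB97M-V/def2-TZVPD; a small network taught at that level on similar steps corrected its electronic energies.

That leaves the cost of the step.

Gas-phase electronic energy is meant, counted from the starting minimum.

The ring closure has to cross an activation barrier of 10.9 kcal/mol.

The barrier belongs to one initial conformer.

Does the step pay that back? The end lies 2.6 kcal/mol below the start.

Only this one step of the cycle was computed.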